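`COC(=O)[C@:3]12[C@@H](CC#N)C[C@H:9]([CH:7]=[CH:1]1)[O:2][C:6]2=O`

Notes for later, straight from the drawing, which has a methyl ester group on C3 and a cyanomethyl arm on the ring carbon next to it: `COC(=O)[C@:3]12[C@@H](CC#N)C[C@H:9]([CH:7]=[CH:1]1)[O:2][C:6]2=O>>COC(=O)[C:3]1=[CH:1][CH:7]=[CH:9]C[C@@H]1CC#N.O=[C:6]=[O:2]`. As drawn, from left to right, this step is a retro-Diels-Alder loss of carbon dioxide from the bicyclic adduct of a 2-pyrone and an alkene.

C3 and C9 are the two bridgeheads of the reactant, joined by three bridges of two atoms each. C3 bears no hydrogen, and C9 bears one. The saturated bridge runs from C3 through the carbon with the cyanomethyl arm and then a methylene to C9. The alkene bridge is C1 and C7, each with one hydrogen, with C1 bound to C3 and C7 bound to C9. The lactone bridge is C6 and O2: C6 is the carbonyl carbon, bound to C3, and O2 is the ring oxygen, bound to C9.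

Two bonds break, C3-C6 and C9-O2, and these two cut the lactone bridge out as one small molecule. C6 bears its carbonyl oxygen throughout, and O2-C6 rises to a double bond, which makes that piece carbon dioxide, `O=C=O`. The other product is `COC(=O)[C:3]1=[CH:1][CH:7]=[CH:9]C[C@@H]1CC#N`, and what is new in its six-membered carbon ring is a pair of double bonds. C3-C1 rises to a double bond, C7-C9 rises to a double bond, and C1-C7 drops to a single bond. C3 now bears the ester group on a double-bond carbon, and C1, C7 and C9 each bear one hydrogen on a double-bond carbon.

One level throughout, B3LYP-D3(BJ)/def2-SVP, geometries and harmonic frequencies included; 298.15 K, an ideal gas at 1 atm; in this class one molecule passes through the saddle point; each barrier is taken from the reactant at its lowest located minimum. To the electronic barrier are added the changes in zero-point energy and thermal enthalpy and the entropy term, which is minus the temperature times the change in entropy. A correction of -3.0 kcal/mol leads from this step's barrier of 28.3 kcal/mol in electronic energy to 25.3 kcal/mol in free energy. -0.8 kcal/mol is the entropy term by itself: translation and nearly all rotation of the single molecule carry through to the saddle point unchanged. -3.0 kcal/mol is the median correction over 244 of the class's steps, and -3.5 kcal/mol to -2.6 kcal/mol holds four in five of them; the step told here lies inside that range. With only the electronic barrier of a further step in hand: take off 3.0 kcal/mol, keep 0.5 kcal/mol as margin; at least four of five counted steps lay inside. Here: 25.3 kcal/mol with the median correction, 25.3 kcal/mol by the calculation: 0.0 kcal/mol apart, inside the margin. On the same geometries the more reliable ωB97M-V/def2-TZVP gives this step an electronic barrier of 35.3 kcal/mol.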